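Student: What exactly happens at the atoms when this open-chain molecule closes up?

Tutor: Let us take it from the drawing, atom by atom. The reaction as drawn is `C[C:1](/[CH:8]=[N:2]/c1ccc(-c2ccccn2)cc1)=[N+:7]=[N-:3]>>C[c:1]1[cH:8][n:2](-c2ccc(-c3ccccn3)cc2)[n:3][n:7]1`. As drawn, from left to right, this step is a ring closure of an alpha-diazoimine to a 1,2,3-triazole. Start with what sits at the atoms that react. C1 carries a methyl group and is doubly bonded to N7, the inner nitrogen of the diazo group. N3 is the outer end of that group, and the drawing gives N7 a formal plus charge and N3 a formal minus charge. The neighbour of C1 is C8, which bears one hydrogen and is doubly bonded to N2, the imine nitrogen. On N2 stands a benzene ring, and the position of that ring opposite N2 carries a pyridine ring, joined through the carbon next to the pyridine nitrogen. Now look at the chain from N3 through N7, C1 and C8 to N2: its two ends are the nitrogens that meet. One new bond closes it, as N2-N3 forms. In the same step, N2-C8 and C1-N7 each drop to a single bond and C8-C1 rises to a double bond. The product carries no formal charges on N7 and N3, and N2 has three single bonds, to C8, to N3 and to the benzene ring. The new ring is five-membered, with three nitrogens side by side and two carbons.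

Every structure stays as optimised in the gas phase; a solvent model changes the energy alone; as its zero a barrier has the minimum at the reactant end of the path; one level serves throughout, B3LYP-D3(BJ)/def2-SVP, and the energies are electronic. This step's barrier is 6.6 kcal/mol in the gas phase and 7.4 kcal/mol in a conductor-like polarizable continuum model of acetonitrile; the shift with the change of medium is +0.8 kcal/mol. With 39 steps of this class counted, the median shift of the barrier is +0.8 kcal/mol; eight of ten lie between +0.7 kcal/mol and +1.0 kcal/mol; this step, itself counted, lies within that span. Should a further step of the class come up, the barrier in the conductor-like model of acetonitrile is estimated as the one in the gas phase plus 0.8 kcal/mol; the margin that goes with the estimate is 0.2 kcal/mol (so far does the span reach from its median); no error of a continuum model is in that margin, only the spread of the shift. For the step at hand, 6.6 kcal/mol plus 0.8 kcal/mol gives 7.4 kcal/mol, the very value computed in the conductor-like model of acetonitrile, to the tenth; with nothing added the gap would be 0.8 kcal/mol.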